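A: In `COC(=O)[C:4]1=[C:5](C)[CH2:1][S@:3](=O)[O:7][CH2:2]1` the six-membered ring runs C1, S3, O7, C2, C4, C5, with a double bond between C4 and C5. A methyl group sits on C5 and the methoxycarbonyl group on C4. `C[Si](C)(C)O[C:4]1=[C:5](C)[CH2:1][S@:3](=O)[O:7][CH2:2]1` is the same ring with the trimethylsiloxy group on C4.

B: Which bonds go?

A: The reaction as drawn is `COC(=O)[C:4]1=[C:5](C)[CH2:1][S@:3](=O)[O:7][CH2:2]1>>COC(=O)[C:4]([C:5](C)=[CH2:1])=[CH2:2].O=[S:3]=[O:7]`. C1-S3 breaks and C2-O7 breaks, and sulfur dioxide leaves the diene. C4 is bonded to C2, so the varied group stands next to an atom whose bond breaks.

B: What would one expect from the structures?

A: The forecaster reasoned that sulfur dioxide would draw electron density from the emerging diene. It expected partial positive character on the diene carbons at the transition state. The forecaster thought that a group pushing density into the pi system should support that charge and that a group pulling density out should leave it poorly supported. It expected the trimethylsiloxy group to feed the C4-C5 double bond through its oxygen lone pairs and the methoxycarbonyl group to act as an acceptor. The forecaster expected the trimethylsiloxy member to have the lower barrier and guessed at the size of the gap. Energies are given in electronic energy at ωB97M-V/def2-TZVP//B3LYP-D3(BJ)/def2-SVP in the gas phase and a barrier is counted from the reactant at its lowest located minimum, unless something else is named. The members are compared by their exo transition states, and the endo ones are left out. On the order of the two members, the blind forecast that the trimethylsiloxy member would have the lower barrier does not hold: the barrier in electronic energy above the reactant at its lowest located minimum at ωB97M-V/def2-TZVP//B3LYP-D3(BJ)/def2-SVP in the gas phase for the methoxycarbonyl member, 24.1 kcal/mol, is lower than that for the trimethylsiloxy member, 28.1 kcal/mol. The blind forecast of 2.0 kcal/mol for the gap by which the trimethylsiloxy member would lie below the other, both barriers taken in electronic energy above the reactant at its lowest located minimum at ωB97M-V/def2-TZVP//B3LYP-D3(BJ)/def2-SVP in the gas phase, came out 6.0 kcal/mol too large.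

B: Going from one member to the other, then?

A: The barrier in electronic energy above the reactant at its lowest located minimum at ωB97M-V/def2-TZVP//B3LYP-D3(BJ)/def2-SVP in the gas phase of the trimethylsiloxy member lies 4.0 kcal/mol above that of the methoxycarbonyl member.

B: The changed group stands beside C2. What does C2-O7 measure at the transition state?

A: In the optimised structures, C2-O7 at the transition state of the methoxycarbonyl member, 1.97 Å, and that bond at the transition state of the trimethylsiloxy member, 1.97 Å, are about the same.

B: Now C1-S3, at the other end of the leaving unit.

A: The calculation finds that C1-S3 at the transition state of the trimethylsiloxy member, 2.27 Å, is shorter than that bond at the transition state of the methoxycarbonyl member, 2.37 Å.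

B: How far have the two breaking bonds come?

A: By bond order is meant the Wiberg bond order in the IAO basis, at B3LYP-D3(BJ)/def2-SVP. On that measure, the mean share of their change in bond order that the two breaking bonds have made at the transition state of the trimethylsiloxy member, 52%, is smaller than that at the transition state of the methoxycarbonyl member, 58%.

B: And how evenly do they change?

A: The synchronicity at the transition state of the trimethylsiloxy member, 0.93, is smaller than that at the transition state of the methoxycarbonyl member, 1.00. C1-S3 and C2-O7 are about equally far along at the transition state of the methoxycarbonyl member.

B: Where on the path does each saddle point stand?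

A: The transition state is central in both members.

B: And where does the step end?

A: In the calculation, the reaction energy in electronic energy between the separate, relaxed molecules of the two sides at ωB97M-V/def2-TZVP//B3LYP-D3(BJ)/def2-SVP in the gas phase for the methoxycarbonyl member, 10.6 kcal/mol, and that for the trimethylsiloxy member, 10.0 kcal/mol, are about the same.

B: What about the barriers at the level used for the geometries?

A: Computed that way, the barrier in electronic energy above the reactant at its lowest located minimum at B3LYP-D3(BJ)/def2-SVP in the gas phase for the methoxycarbonyl member, 18.9 kcal/mol, is lower than that for the trimethylsiloxy member, 22.0 kcal/mol.

B: Does the barrier go along with the C1-S3 distance at the transition state?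

A: In this pair the lower barrier in electronic energy above the reactant at its lowest located minimum at ωB97M-V/def2-TZVP//B3LYP-D3(BJ)/def2-SVP in the gas phase goes with the longer C1-S3 distance at the transition state.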